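For the step `c1(ccc(c([c:5]1)N(C[CH:4]=[CH2:9])C(=O)N1CCN(C(=O)Nc2cc(C(F)(F)F)ccc2Cl)CC1)Cl)C(F)(F)F>>FC(F)(c1ccc(Cl)c(c1)NC(N1CCN(C(=O)N2c3[c:5](c(C(F)(F)F)ccc3Cl)[C@@H:4]([CH2:9])C2)CC1)=O)F`, which bond forms, how long is it at the saddle point, and how large is the barrier?

C5 is a ring carbon of the aryl group with no hydrogen on it, and it is the radical centre as drawn. One neighbour of C5 bears the trifluoromethyl group and the other bears the nitrogen. The ring carbon beyond that nitrogen-bearing carbon carries the chlorine. C4 is the inner carbon of the allyl group: it is doubly bonded to C9, the terminal methylene, and singly bonded to the methylene on the same nitrogen. That nitrogen also carries a carbonyl group, which joins it to the six-membered ring with two nitrogens.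

One bond forms, C4-C5, and nothing is drawn as breaking. C9-C4 becomes a single bond, and in the product C9 is the radical centre, a methylene outside the new ring. In kind, the step is a closure of a five-membered ring by an aryl radical at an allyl group.

How close do C4 and C5 stand at the transition state, and what is C9-C4 there? The transition state shows C4-C5 measuring 2.32 Å in the transition state and a C9-C4 distance of 1.34 Å at the saddle. For the drawn double bond, the computation finds a C9-C4 length of 1.32 Å at the start of the path. Against that stand a C4-C5 distance of 1.53 Å at the product end and a C9-C4 distance of 1.48 Å in the path's last minimum.

What is the barrier, and where does the step finish? The source of both geometries and energies is OrbMol v2 (a neural network potential). Here the measure is gas-phase electronic energy, from the starting minimum. The step faces a 1.5 kcal/mol barrier. Its balance is a reaction energy that comes to -32.1 kcal/mol from one end of the path to the other. The barrier comes from one starting conformer. The potential stands in for ωB97M-V with def2-TZVPD.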